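Which bonds have to be made and broken in `COC(=O)C[N:8]=[N+:4]=[N-:1].CS(=O)(=O)[C:9]#[N:5]>>COC(=O)C[n:8]1[n:4][n:1][n:5][c:9]1S(C)(=O)=O`? I read two new bonds off the labels. N8-C9 forms. N1-N5 forms. I find no atom pair that comes apart: N4 stays joined to N1, and C9 stays joined to N5. Now the partners. N8 is one end of the azide and carries the methylene of the ester chain. N1 is the other end, with the formal minus charge. N4 stands between them, with the formal plus charge. C9 and N5 are the two atoms of the cyano group, and C9 carries the methylsulfonyl group. N8 goes to C9 and N1 goes to N5, so a ring closes through N8, N4, N1, N5 and C9. The drawn product has a five-membered ring with four nitrogens and one carbon. The ester chain ends up on a ring nitrogen, and the methylsulfonyl group on the ring carbon.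

The step drawn here, read from left to right, is a 1,3-dipolar cycloaddition of an organic azide to a cyano group.

What is still open? How high is the saddle point? Which number do I quote for it? Does that number stay the same when I keep the geometries and change the level of theory? Where does the step end?

I fix the convention now: energies are given in electronic energy at ωB97M-V/def2-TZVP//B3LYP-D3(BJ)/def2-SVP in the gas phase and a barrier is counted from the separated molecules, unless something else is named. I take the climb next. The calculation arrives at a barrier of 12.7 kcal/mol in electronic energy above the separated molecules at ωB97M-V/def2-TZVP//B3LYP-D3(BJ)/def2-SVP in the gas phase.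

Now I keep the geometries and change the level. The barrier in electronic energy above the separated molecules in the gas phase, always with the saddle point and the minima on both sides as optimised at B3LYP-D3(BJ)/def2-SVP, comes to 4.0 kcal/mol at B3LYP-D3(BJ)/def2-SVP, 14.2 kcal/mol at B3LYP/6-31G(d), 14.6 kcal/mol at M06-2X/def2-TZVP, 10.7 kcal/mol at PBE0-D3(BJ)/def2-TZVP and 12.7 kcal/mol at ωB97M-V/def2-TZVP.

I commit to one reference for the shifts, the level of the geometries, and take them one at a time. From B3LYP-D3(BJ)/def2-SVP to B3LYP/6-31G(d)//B3LYP-D3(BJ)/def2-SVP the barrier, counted from the separated molecules, rises by 10.2 kcal/mol; both barriers are in electronic energy in the gas phase. I go on to the next level. From B3LYP-D3(BJ)/def2-SVP to M06-2X/def2-TZVP//B3LYP-D3(BJ)/def2-SVP the barrier, counted from the separated molecules, rises by 10.6 kcal/mol; both barriers are in electronic energy in the gas phase. One more comparison remains. From B3LYP-D3(BJ)/def2-SVP to PBE0-D3(BJ)/def2-TZVP//B3LYP-D3(BJ)/def2-SVP the barrier, counted from the separated molecules, rises by 6.7 kcal/mol; both barriers are in electronic energy in the gas phase.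

I leave the climb there and turn to where the step leads. The step shows a -32.8 kcal/mol reaction energy in electronic energy between the minima at the two ends of the path at B3LYP-D3(BJ)/def2-SVP in the gas phase. The path ends with a -35.7 kcal/mol reaction energy in electronic energy between the minima at the two ends of the path at ωB97M-V/def2-TZVP//B3LYP-D3(BJ)/def2-SVP in the gas phase.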